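Student: Which bonds are made and broken in `CC(C)[C@H]1[C@H]([N+](=O)[O-])[C@@H:1]2[CH:3]=[N:4][C@@:7]1(C)[N:8]=[N:6]2>>CC(C)[C@H]1[C@H]([N+](=O)[O-])[CH:1]=[CH:3][N:4]=[C:7]1C.[N:6]#[N:8]`, and what becomes of the atoms around them?

Tutor: C7-N8 and N6-C1 break, and no bond forms between atoms that were apart in the reactant. The step drawn here, read from left to right, is a retro-Diels-Alder loss of dinitrogen from the bicyclic adduct of an azine and an alkene. Start with the reactant. It is a bicycle with C1 and C7 as bridgeheads, joined by three bridges of two atoms each. One bridge is C3 and N4, linked by a double bond, with C3 bonded to C1 and N4 bonded to C7. A second bridge is N6 and N8, also linked by a double bond, with N6 bonded to C1 and N8 bonded to C7. The third bridge is a pair of saturated carbons, each with one hydrogen: the one bonded to C1 carries the nitro group, and the one bonded to C7 carries the isopropyl group. C1 and C3 each carry a hydrogen, and C7 carries a methyl group.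

The product side holds two molecules. One is dinitrogen, built from N6 and N8, where N8-N6 is a triple bond and neither nitrogen has a bond to carbon. The other is a single ring of six atoms, five carbons and one nitrogen. In that ring, C3-N4 drops to a single bond, C1-C3 rises to a double bond, and C7-N4 rises to a double bond. With N6 gone, C1 has three neighbours: its hydrogen, C3 and the carbon with the nitro group. With N8 gone, C7 also has three: the methyl carbon, N4 and the carbon with the isopropyl group.

The two levels differ in how the energy is computed, not in the structures: the geometries are those of B3LYP-D3(BJ)/def2-SVP; the energies are electronic, in the gas phase; each reaction energy is taken between the separate, relaxed molecules of the two sides. This step's reaction energy is -33.0 kcal/mol at B3LYP-D3(BJ)/def2-SVP and -39.8 kcal/mol at B3LYP-D3(BJ)/def2-TZVP; the shift is -6.8 kcal/mol. In this class, with 538 steps counted, the shift has its median at -5.9 kcal/mol; -6.4 kcal/mol to -5.3 kcal/mol holds eight of ten; this step, one of those counted, lies under that span. With a further step of this class in hand, take 5.9 kcal/mol off the value at B3LYP-D3(BJ)/def2-SVP, and the result estimates that step's reaction energy at B3LYP-D3(BJ)/def2-TZVP; 0.6 kcal/mol is the margin, as far as that span reaches from the median; the margin tells how well the one level can stand in for the other in this class, not how accurate either is. On this step: -33.0 kcal/mol less 5.9 kcal/mol gives -38.9 kcal/mol; at B3LYP-D3(BJ)/def2-TZVP the calculation gives -39.8 kcal/mol, 0.9 kcal/mol away, outside the margin.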